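Start from the drawing: `C[Si](C)(C)C[C:2]1=[CH:5][C@H:9]2[N:1]=[N:6][C@:4]1(C)[N:7]=[N:3]2>>C[Si](C)(C)C[c:2]1[c:4](C)[n:6][n:1][cH:9][cH:5]1.[N:3]#[N:7]`. C4 carries a methyl group and C9 a hydrogen. C4-N7 and N3-C9 break, N3 and N7 leave as `N#N`, and the six-membered ring that remains ends as the pyridazine `C[c:4]1[n:6][n:1][cH:9][cH:5][c:2]1C[Si](C)(C)C`. The one change is the group on C2: (trimethylsilyl)methyl in `C[Si](C)(C)C[C:2]1=[CH:5][C@H:9]2[N:1]=[N:6][C@:4]1(C)[N:7]=[N:3]2`, cyclopropyl in `C[C@:4]12[N:6]=[N:1][C@H:9]([CH:5]=C1C1CC1)[N:3]=[N:7]2`. C2 stands in neither breaking bond; it is joined to C4 and double-bonded to C5.

From these structures one would expect the group to act only indirectly. The forecaster reasoned that each group would donate into the pi system in the reactant and the transition state alike, so that this effect should largely cancel. It expected the (trimethylsilyl)methyl group to come into contact with the C4 methyl as C4 flattened, and that contact could raise its barrier. Stronger donation from the carbon-silicon bond into the forming ring could lower that barrier again. The forecaster judged these two effects small and comparable, and it expected the two barriers to come out about the same.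

Unless something else is named, an energy here is an electronic energy at ωB97M-V/def2-TZVP on geometries from B3LYP-D3(BJ)/def2-SVP in the gas phase, and a barrier is counted from the reactant at its lowest located minimum. On the two barriers, the blind forecast that the two barriers would come out about the same does not hold: the barrier in electronic energy above the reactant at its lowest located minimum at ωB97M-V/def2-TZVP//B3LYP-D3(BJ)/def2-SVP in the gas phase for the (trimethylsilyl)methyl member, 3.4 kcal/mol, is higher than that for the cyclopropyl member, 1.9 kcal/mol. As one number, the barrier in electronic energy above the reactant at its lowest located minimum at ωB97M-V/def2-TZVP//B3LYP-D3(BJ)/def2-SVP in the gas phase of the (trimethylsilyl)methyl member lies 1.5 kcal/mol above that of the cyclopropyl member. The blind forecast of 0.6 kcal/mol for the gap between the two barriers in electronic energy above the reactant at its lowest located minimum at ωB97M-V/def2-TZVP//B3LYP-D3(BJ)/def2-SVP in the gas phase came out 0.9 kcal/mol too small.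

Now the transition states. C4 is the reacting atom next to C2, and C4-N7 is the bond to ask about, with N3-C9 beside it. Start with the (trimethylsilyl)methyl member: C4-N7 at the transition state of the (trimethylsilyl)methyl member, 1.69 Å, and N3-C9, 1.68 Å, are about the same. The cyclopropyl member comes next: C4-N7 at the transition state of the cyclopropyl member, 1.69 Å, and N3-C9, 1.68 Å, are about the same.

How far each bond has changed needs a definition: the bond orders are of Wiberg's kind, in the IAO basis, at B3LYP-D3(BJ)/def2-SVP. At the transition state of the (trimethylsilyl)methyl member, C4-N7 and N3-C9 are about equally far along, and C4-N7 and N3-C9 are about equally far along at the transition state of the cyclopropyl member. The two members are about the same in the C4-N7 distance, the N3-C9 distance, the share of its change in bond order that C4-N7 has made and the share of its change in bond order that N3-C9 has made, all at the transition state. As for the place of the saddle point on the path, the transition state is early in both members.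

For the products, the reaction energy in electronic energy between the separate, relaxed molecules of the two sides at ωB97M-V/def2-TZVP//B3LYP-D3(BJ)/def2-SVP in the gas phase for the cyclopropyl member, -61.0 kcal/mol, and that for the (trimethylsilyl)methyl member, -61.8 kcal/mol, are about the same. One look at the barriers remains: the barrier in electronic energy above the reactant at its lowest located minimum at B3LYP-D3(BJ)/def2-SVP in the gas phase for the (trimethylsilyl)methyl member, 2.7 kcal/mol, is higher than that for the cyclopropyl member, 1.1 kcal/mol.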